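Note to self, reading the groups off the drawing: `c1cc([C:4]([CH:7]=[C:10]=[O:2])=[O:1])ccn1.C[C:3]#[CH:6]>>C[c:3]1[c:10](=[O:2])[cH:7][c:4](-c2ccncc2)[o:1][cH:6]1`.

As drawn, from left to right, this step is a [4+2] cycloaddition of an alpha-oxoketene with an alkyne to a 4H-pyran-4-one.

Start with the alpha-oxoketene, `[O:2]=[C:10]=[CH:7][C:4](=[O:1])c1ccncc1`. C4 is a ketone carbon: it carries O1, C7 and a pyridine ring bound through the ring carbon opposite the nitrogen. C7 bears one hydrogen and is doubly bound to C10, the central ketene carbon, which carries O2. The alkyne is propyne, `[CH:6]#[C:3]C`: C3 bears the methyl group, and C6 is the terminal carbon with its hydrogen. On the ketene side, the reacting ends are O1 and C10, at the two ends of the chain O1, C4, C7, C10.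

O1-C6 forms, joining the ketone oxygen to the terminal alkyne carbon. C10-C3 forms, joining the ketene carbon to the methyl-bearing carbon. O1-C4 drops to a single bond, C4-C7 rises to a double bond, and C7-C10 drops to a single bond. C6-C3 drops from a triple to a double bond. The product, `C[c:3]1[cH:6][o:1][c:4](-c2ccncc2)[cH:7][c:10]1=[O:2]`, has a ring of six atoms: O1, C4, C7, C10, C3 and C6.

Nothing was optimised in a solvent model: the gas-phase geometries are kept, and the energy in such a model is computed on them as they are; the barriers told here are electronic energies, all at B3LYP-D3(BJ)/def2-SVP; as its zero a barrier has the separated molecules.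

The barrier of this step is 16.0 kcal/mol in the gas phase, 19.3 kcal/mol in a conductor-like polarizable continuum model of acetonitrile, a shift of +3.3 kcal/mol with the change of medium.

Looking at all 277 counted steps of this class, the median shift of the barrier is +2.6 kcal/mol; eight of ten lie between +1.4 kcal/mol and +3.3 kcal/mol; this step is one of the counted; it lies at the upper edge of that span.

Where a further step of this class comes in, its barrier in the gas phase plus 2.6 kcal/mol stands for the one in the conductor-like model of acetonitrile, plus or minus 1.2 kcal/mol, the span's greatest distance from the median; what the margin covers is the shift's spread among the counted steps, not a model's error.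

Taking this step as the case, 16.0 kcal/mol plus 2.6 kcal/mol is 18.6 kcal/mol; computed in the conductor-like model of acetonitrile, the barrier is 19.3 kcal/mol, so that 0.7 kcal/mol lies between the two, inside the margin; with nothing added the gap would be 3.3 kcal/mol. With the geometries unchanged, a better level, ωB97M-V/def2-TZVP, gives this step a gas-phase barrier of 24.2 kcal/mol.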